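Notes to self on this step. The bonds to make and break, read off `CC[C:9](=[O:2])[CH-:1][N+:4]#[C:3]c1ccco1>>CC[c:9]1[o:2][c:3](-c2ccco2)[n:4][cH:1]1`: C3-O2 forms and closes the ring, and no bond breaks outright. As drawn, from left to right, this step is a ring closure of a C-acyl nitrile ylide to an oxazole.

Now the rest of the drawing. The left side is an open chain: C9 bears the ethyl group and is double-bonded to O2, C1 carries one hydrogen and a formal minus, N4 carries a formal plus, and C3, triple-bonded to N4, bears the furan ring. So O2 and C3 sit at the two ends of a chain of five atoms, running O2, C9, C1, N4, C3. The right side has a five-membered ring with the ethyl group and the furan ring still in place. Other drawn bonds shift as well: C9-O2 drops to a single bond, C1-C9 gains double-bond character, and C3-N4 starts out triple.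

Open questions. How close are O2 and C3 at the saddle point? How far has the new bond come there, and where do its neighbours stand? Does either end of the new bond change its charge on the way up? How high is the climb, and where does the step end?

Distance comes next. The optimised saddle point has C3-O2 at 2.41 Å at the transition state, next to C3-O2 at 1.36 Å at the product end of the path. The bond orders are of Wiberg's kind, in the IAO basis and the charges are IAO charges, at B3LYP-D3(BJ)/def2-SVP. C3-O2 stands at 13% of its change in bond order at the transition state, at a bond order of 0.20 for C3-O2. The neighbouring bonds stand at a bond order of 1.19 for C1-C9, a bond order of 2.00 for C3-N4 and a bond order of 1.64 for C9-O2. The transition state is early.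

On the charges, the carbon end has a charge of 0.02 e on C3 at the reactant end of the path, then a charge of 0.10 e on C3 at the transition state. The oxygen end has a charge of -0.45 e on O2 at the reactant end of the path, then a charge of -0.45 e on O2 at the transition state.

Now the height of the climb. The level is ωB97M-V/def2-TZVP//B3LYP-D3(BJ)/def2-SVP in the gas phase, the energies are given in electronic energy and a barrier is counted from the reactant at its lowest located minimum, unless something else is named. In the calculation, one set of structures, the saddle point and the minima on both sides as optimised at B3LYP-D3(BJ)/def2-SVP, gives a barrier in electronic energy above the reactant at its lowest located minimum in the gas phase of 2.5 kcal/mol at B3LYP-D3(BJ)/def2-SVP, 3.7 kcal/mol at M06-2X/6-311+G(d,p), 4.0 kcal/mol at M06-2X/def2-TZVP, 3.0 kcal/mol at ωB97X-D/def2-SVP and 1.7 kcal/mol at ωB97M-V/def2-TZVP.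

Does a continuum medium shift that barrier? For the polar case, the barrier, counted from the reactant at its lowest located minimum, moves by 0.9 kcal/mol on the way from the gas phase into the SMD (solvation model based on density) continuum model of acetonitrile, at B3LYP-D3(BJ)/def2-SVP, in electronic energy: the two values count as about the same. For the other medium, the barrier, counted from the reactant at its lowest located minimum, moves by 0.8 kcal/mol on the way from the gas phase into the SMD (solvation model based on density) continuum model of toluene, at B3LYP-D3(BJ)/def2-SVP, in electronic energy: the two values count as about the same.

Where does the step end? The calculation places it at a reaction energy that comes to -46.3 kcal/mol between the reactant and the product, each at its lowest located minimum, in electronic energy at ωB97M-V/def2-TZVP//B3LYP-D3(BJ)/def2-SVP in the gas phase.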